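The question: for the step `c1cc(ccc1)[C@@H]1n2c(nc(n2)NC(=O)c2ccc(cc2)-c2ccccc2)N(C(=C1)C)[C:7]([O:5][C:4]([CH3:1])(C)C)=[O:9]>>c1(-c2ccccc2)ccc(C(Nc2nn3c(N([C:7](=[O:5])[OH:9])C(C)=C[C@@H]3c3ccccc3)n2)=O)cc1.[CH2:1]=[C:4](C)C`, how high does the barrier lie, and how long are O5-C4 and C1-H1 in the transition structure?

The forecaster could see the structures and the bonds that change, and it could see no number of the calculation. This is a loss of isobutene from a tert-butyl carbamate. In the reactant, C7 stands on a ring nitrogen, with a double bond to O9 and a single bond to O5. O5 bears C4, the tertiary carbon of the tert-butyl group, and C1 is one of its methyl carbons, with H1 on it. In the products, the former H1 is bonded to O9, C7 has a double bond to O5 and a single bond to O9, and C4 and C1 are joined by a double bond in isobutene. So O9-H1 forms, while O5-C4 and C1-H1 break.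

The forecaster reasoned that the tertiary centre C4 stabilises positive charge very well. It pictured the transition state as a tight ion pair of a tert-butyl cation and a carboxylate-like carbamate, with the hydrogen only partly moved. It expected O5-C4 to be stretched far beyond a normal single bond. The forecaster expected C1-H1 to be only moderately lengthened, because it thought the strongly basic carbonyl oxygen would pick up the proton at a fairly early stage of transfer.

For the barrier, the forecaster argued that the ring nitrogen shares its lone pair with the triazole ring and the alkene, which should make the carbamate a better leaving group. It also thought O9 would be slightly less basic; it judged the leaving-group effect the stronger of the two. It reasoned that charge separation would find no stabilisation in the gas phase. The forecaster took simple tert-butyl esters and carbamates as its reference, and it thought the electron-poor nitrogen should take a little off their barrier.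

The structures and energies rest on OrbMol v2 (a neural network potential). The potential stands in for ωB97M-V in def2-TZVPD. A small network taught on like steps at the potential's target DFT level adjusted the electronic energies and left the geometries unchanged. Numbers mean gas-phase electronic energy, measured from the minimum on the reactant side. This step has a barrier that comes to 41.4 kcal/mol. The blind forecast of 36.0 kcal/mol for the barrier lies 5.4 kcal/mol under the calculated value. For the step as a whole there is a 14.2 kcal/mol reaction energy from start to end of the path, where the products stay together as one complex. The barrier rests on one starting conformer.

Now the bonds. Wiberg bond orders were computed with GFN2-xTB. The saddle point carries an O5-C4 bond order of 0.16 at the saddle, a C1-H1 bond order of 0.53 and an O9-H1 bond order of 0.28. The same structure has a C7-O9 bond order of 1.36, a C7-O5 bond order of 1.51 and a C4-C1 bond order of 1.38. For the bond that forms, the saddle point has O9-H1 of length 1.40 Å in the transition state, and the product has O9-H1 measuring 0.98 Å at the path's end.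

For the carbon-oxygen bond that breaks, the reactant has O5-C4 measuring 1.47 Å at the reactant end of the path, and the saddle point has O5-C4 of length 2.24 Å at the saddle point. The forecast of 2.40 Å for O5-C4 is 0.16 Å longer than the calculated value. For the bond between the methyl carbon and its hydrogen, the reactant has C1-H1 at 1.09 Å at the path's reactant end, and the saddle point has C1-H1 at 1.26 Å in the transition structure. The forecast of 1.27 Å for C1-H1 is 0.01 Å longer than the calculated value. Electronic energies include no zero-point energy, and a hydrogen moves in this step.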